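`COC(=O)c1ccc([S@@:3](=[O:1])[C@@H:5](C)[CH3:2])cc1`

Bonds to make and break: H2-O1 has to form, while H2-C2 and C5-S3 have to break, in `COC(=O)c1ccc([S@@:3](=[O:1])[C@@H:5](C)[CH3:2])cc1>>COC(=O)c1ccc([S:3][OH:1])cc1.C[CH:5]=[CH2:2]`. As drawn, from left to right, this step is a sulfoxide syn elimination.

The left side is one molecule, and no other reagent is drawn. It is a benzene ring with two groups para to each other: a methyl ester on one side, a sulfoxide on the other. Sulfur S3 carries the ring, O1 and an isopropyl group, and it is drawn as a stereocentre. O1 sits on S3 alone, by a bond drawn double, and has no hydrogen in the reactant. C5 is the methine carbon of the isopropyl group: it bears S3, one hydrogen, an unlabelled methyl group and C2. C2 is the other methyl carbon, and H2 is one of its three hydrogens. Read along the bonds as drawn, the reacting atoms make a chain: O1 to S3, S3 to C5, C5 to C2, C2 to H2. The two ends of that chain, O1 and H2, are the pair that gets the new bond.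

Two molecules stand on the right. One is propene, in which C2-C5 rises to a double bond. The other is a sulfenic acid: S3 now bears the ring and O1 only, the sulfur-oxygen bond is drawn single, and O1 bears the former H2.

Both barriers are electronic energies in the gas phase, counted from the reactant at its lowest located minimum, on geometries from B3LYP-D3(BJ)/def2-SVP. +0.8 kcal/mol: by so much this step's barrier moves from B3LYP/def2-SVP, 21.0 kcal/mol, to B3LYP-D3(BJ)/def2-SVP, 21.8 kcal/mol. The class's own record, 65 steps computed alike: a median move of +0.7 kcal/mol, eight of ten from -0.3 kcal/mol to +1.4 kcal/mol: this step lies inside that span. The class's median move, +0.7 kcal/mol, is smaller than the allowance, so it is the allowance that counts; for a next step of this class computed alike, add the class's median to its barrier at B3LYP/def2-SVP and allow 1.0 kcal/mol either way for the barrier at B3LYP-D3(BJ)/def2-SVP: eight of ten or more of the counted steps lay inside. This step's own barriers, 21.0 kcal/mol at B3LYP/def2-SVP and 21.8 kcal/mol at B3LYP-D3(BJ)/def2-SVP, differ by 0.8 kcal/mol; with the median added the sum reads 21.7 kcal/mol and misses by 0.1 kcal/mol: within the allowance. The 65 steps counted include this step. With the geometries unchanged, a better level, ωB97M-V/def2-TZVP, gives this step a barrier of 34.3 kcal/mol.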